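Begin with what the forecaster had in front of it. It could see the structures, the bonds that change, the level and the medium, and it could see no number of the calculation. You start from the same place. Look at the reaction as drawn: `N#Cc1cccc([C:5]2=[C:10](Cl)[C:3](=[O:6])[C:8](=[O:4])[O:9]2)c1>>N#Cc1cccc([C:5]([C:10](Cl)=[C:3]=[O:6])=[O:9])c1.[C-:8]#[O+:4]`. The step drawn here, read from left to right, is a loss of carbon monoxide from a furan-2,3-dione to an alpha-oxoketene.

What can you read off the drawing? The reactant holds a five-membered ring with one oxygen in it. Going round that ring you meet C5, C10, C3, C8 and O9, and O9 is joined to C5 again. C5 carries the aryl ring with its cyano group, C10 carries the chlorine, and C3 and C8 carry the carbonyl oxygens O6 and O4. Two bonds break, O9-C8 and C8-C3. That takes C8 out of the ring with O4 as carbon monoxide. On the other side stands an open chain, in which C3 and O6 make up the ketene end and O9 sits on C5 as a carbonyl oxygen.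

What would someone make of this with no numbers at hand? The forecaster reasoned that C8-C3 would be intrinsically weak because it links two adjacent carbonyl carbons. It expected repulsion between the lone pairs of the neighbouring carbonyl oxygens to favour the rupture of that bond. So C8-C3 was expected to be the more advanced break at the transition state. The forecaster thought O9-C8 would lag, stretched yet still partly bonded. Lone-pair donation from O9 into C8 should keep that bond alive while carbon monoxide develops. The forecaster reasoned that losing a small stable molecule from a ring would be an uphill step. Such a step should push the transition state toward the product side, though only partway. The forecaster expected a central transition state. The forecaster also expected a barrier to suit a fragmentation running without catalysis.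

Now the calculation, one item at a time. Where do the two bonds begin? The path opens at its reactant end with an O9-C8 distance of 1.39 Å at the reactant end of the path and a C8-C3 distance of 1.55 Å. The saddle point has a single imaginary frequency of 188i cm-1. There you find an O9-C8 distance of 2.17 Å at the transition state. The forecast of 1.72 Å for O9-C8 was 0.45 Å too short. And C8-C3? The saddle point has a C8-C3 distance of 2.13 Å, and the forecast of 2.10 Å for C8-C3 was 0.03 Å too short, which counts as a hit. Which motion carries you across the saddle? C8-C3 makes up 66% of the stretching of the two breaking bonds in the imaginary mode, and O9-C8 makes up 34% of the stretching of the two breaking bonds in the imaginary mode.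

How far have the bonds come at that point? You need a scale for this. By bond order is meant the Wiberg bond order in the IAO basis, by charge the IAO charge, at B3LYP-D3(BJ)/def2-SVP. The saddle point has O9-C8 with a bond order of 0.19 at the transition state and C8-C3 with a bond order of 0.31. Around them stand O9-C5 with a bond order of 1.62, C8-O4 with a bond order of 2.43 and C3-C10 with a bond order of 1.42. O9-C8 stands at 82% of its change in bond order, and C8-C3 stands at 64% of its change in bond order. The forecast that C8-C3 would be the more advanced break does not hold: O9-C8 is further along. On average the two breaking bonds stand at 73% of their change in bond order. The blind forecast that the transition state would be central does not hold: the transition state is late.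

Next, read the charges in pairs. The path opens with C8 with a charge of 0.47 e at the reactant end of the path and comes to C8 with a charge of 0.26 e at the transition state. On the ring oxygen it opens with O9 with a charge of -0.32 e at the reactant end of the path and comes to O9 with a charge of -0.41 e at the transition state.

That leaves the energies. Unless something else is named, an energy here is an enthalpy at ωB97M-V/def2-TZVP on geometries from B3LYP-D3(BJ)/def2-SVP in the gas phase, and a barrier is counted from the minimum at the reactant end of the path. Between the two ends of the path the calculation gives a reaction energy of 15.6 kcal/mol in enthalpy between the minima at the two ends of the path at ωB97M-V/def2-TZVP//B3LYP-D3(BJ)/def2-SVP in the gas phase. And how high is the barrier? On the geometries optimised at B3LYP-D3(BJ)/def2-SVP, the saddle point's and those of the minima on both sides, the barrier in enthalpy above the minimum at the reactant end of the path in the gas phase comes to 31.9 kcal/mol at B3LYP-D3(BJ)/def2-SVP, 33.2 kcal/mol at M06-2X/6-31G(d), 35.8 kcal/mol at ωB97X-D/def2-SVP, 32.3 kcal/mol at ωB97X-D/def2-TZVP and 29.7 kcal/mol at ωB97M-V/def2-TZVP. The blind forecast of 30.0 kcal/mol for the barrier in enthalpy above the minimum at the reactant end of the path at ωB97M-V/def2-TZVP//B3LYP-D3(BJ)/def2-SVP in the gas phase was 0.3 kcal/mol too high, which counts as a hit.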